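The question is which bonds change in `O=[C:9](O)[O:2]/[N:7]=N/O>>O=[C:9](O)/[N+:7](=N\O)[O-:2]` and how high the barrier of this step is. As drawn, the reacting carbon C9 bears a doubly bonded oxygen and a hydroxyl group, and its third neighbour is O2. O2 is bonded in turn to N7, which carries a double bond to the second nitrogen, and that nitrogen bears a hydroxyl group. The bonds that change in this step: a carbon-nitrogen bond forms and a carbon-oxygen bond breaks; the members of its class, steps that start from one molecule, drawn from two public data sets and recomputed here, share this pattern. Membership goes by the changing bonds and by which of them share an atom, not by what else the molecule bears; the largest member has 10 non-hydrogen atoms. The reactant is an open chain of seven non-hydrogen atoms with no formal charges. The three reacting atoms are C9, O2 and N7, and O2 is the one link between the other two: C9 and N7 share no bond in the reactant. C9-N7 forms and C9-O2 breaks in the same step. Both bonds share C9, so that carbon exchanges one neighbour for another, and the product is an isomer of the reactant. In the product, C9 is the carbon of a carboxyl group bonded to N7. N7 now bears C9 and O2 and has a formal positive charge, while O2, bonded to N7 alone, is a terminal oxygen with a formal negative charge. In this class one molecule passes through the saddle point; level, geometries and harmonic frequencies: B3LYP-D3(BJ)/def2-SVP, gas phase; both barriers count from the minimum at the reactant end of the path. A barrier with zero-point energy is the electronic barrier plus the change in the energy that vibrations retain at absolute zero. This step's barrier: 50.4 kcal/mol in electronic energy, 48.7 kcal/mol with zero-point energy; the correction is -1.7 kcal/mol. Among 111 steps of this class the correction runs from -2.2 kcal/mol to -1.4 kcal/mol in four cases of five, with -1.9 kcal/mol as its median; the step told here lies inside that range. To estimate a further step of this class, take 1.9 kcal/mol off its electronic barrier and expect to be within 0.5 kcal/mol, as for at least four in five counted steps. What the median correction gives here, 48.5 kcal/mol, misses the computed 48.7 kcal/mol by 0.2 kcal/mol: inside the margin.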